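Question: for the addition of `C[N-][N+]#CC(F)(F)F` to `C=C(C)CO`, how does the computed barrier depend on the level at which the energy is evaluated?

Answer. Start with the structures as drawn. In `C[N-:6][N+:7]#[C:9]C(F)(F)F` the reacting atoms are N6, N7 and C9, joined in a row. N6 carries a methyl group and a formal negative charge, N7 carries a formal positive charge, and C9 bears the trifluoromethyl group. In `C[C:3](CO)=[CH2:2]` the double bond joins C3 and C2. C3 holds a methyl group and a hydroxymethyl group, while C2 is an unsubstituted methylene end. The product `C[N:6]1[N:7]=[C:9](C(F)(F)F)[C@@:3](C)(CO)[CH2:2]1` is a ring in which C9 is bonded to C3 and N6 to C2. Two new bonds are therefore needed: C9-C3 forms and N6-C2 forms. The triple bond C9-N7 drops to a double bond, and C3-C2 drops to a single bond. At the saddle point the reacting atoms form a ring of five atoms. C3 becomes a carbon with four different neighbours, next to the carbon that bears the trifluoromethyl group.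

What do the structures leave open? How high is the barrier, how much energy does the ring closure set free, and how far do both numbers differ from one level to another? The saddle point and the minima on both sides were optimised at B3LYP-D3(BJ)/def2-SVP, and each further level is a single point on those structures. As to convention, what follows is electronic energy at B3LYP-D3(BJ)/def2-SVP in the gas phase wherever nothing else is named, with each barrier counted from the separated molecules. At the geometry's own level the addition has a 1.5 kcal/mol barrier in electronic energy above the separated molecules at B3LYP-D3(BJ)/def2-SVP in the gas phase. With it goes a reaction energy in electronic energy between the separate, relaxed molecules of the two sides at B3LYP-D3(BJ)/def2-SVP in the gas phase that comes to -73.0 kcal/mol.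

Now the other levels, by name. The addition has a 9.9 kcal/mol barrier in electronic energy above the separated molecules at B3LYP/def2-SVP//B3LYP-D3(BJ)/def2-SVP in the gas phase. As for the shift, set against B3LYP-D3(BJ)/def2-SVP, B3LYP/def2-SVP//B3LYP-D3(BJ)/def2-SVP raises the barrier, counted from the separated molecules, by 8.4 kcal/mol, both in electronic energy in the gas phase. Next in the list stands a 0.5 kcal/mol barrier in electronic energy above the separated molecules at B3LYP-D3(BJ)/6-31G(d)//B3LYP-D3(BJ)/def2-SVP in the gas phase. Here, set against B3LYP-D3(BJ)/def2-SVP, B3LYP-D3(BJ)/6-31G(d)//B3LYP-D3(BJ)/def2-SVP moves the barrier, counted from the separated molecules, by 1.0 kcal/mol, which counts as about the same, both in electronic energy in the gas phase. Then comes a 4.8 kcal/mol barrier in electronic energy above the separated molecules at M06-2X/6-31G(d)//B3LYP-D3(BJ)/def2-SVP in the gas phase, and set against B3LYP-D3(BJ)/def2-SVP, M06-2X/6-31G(d)//B3LYP-D3(BJ)/def2-SVP raises the barrier, counted from the separated molecules, by 3.3 kcal/mol, both in electronic energy in the gas phase. The calculation also yields a 7.1 kcal/mol barrier in electronic energy above the separated molecules at M06-2X/6-311+G(d,p)//B3LYP-D3(BJ)/def2-SVP in the gas phase. For this level, set against B3LYP-D3(BJ)/def2-SVP, M06-2X/6-311+G(d,p)//B3LYP-D3(BJ)/def2-SVP raises the barrier, counted from the separated molecules, by 5.6 kcal/mol, both in electronic energy in the gas phase. What remains is a 5.0 kcal/mol barrier in electronic energy above the separated molecules at ωB97X-D/def2-SVP//B3LYP-D3(BJ)/def2-SVP in the gas phase. Set against B3LYP-D3(BJ)/def2-SVP, ωB97X-D/def2-SVP//B3LYP-D3(BJ)/def2-SVP raises the barrier, counted from the separated molecules, by 3.5 kcal/mol, both in electronic energy in the gas phase.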